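`COC(=O)c1ccc(/[C:5](=[N:8]\C)[N:3]=[N+:6]=[N-:7])cc1`

One new bond has to be made, N8-N7, and it forms between the imine nitrogen N8 and the far end of the azide, N7. No bond breaks as drawn. In the same step N8-C5 and N3-N6 drop to single bonds and C5-N3 rises to a double bond.

The starting material is `C/N=C(/N=[N+]=[N-])c1ccc(C(=O)OC)cc1`, and with its reacting atoms labelled it is `COC(=O)c1ccc(/[C:5](=[N:8]\C)[N:3]=[N+:6]=[N-:7])cc1`. Start at C5, the one carbon that takes part. It carries three things: a benzene ring, N8 through a double bond, and N3 through a single bond. N8 carries a methyl group. N3 is the start of the azide chain, which runs on through N6 to N7, with a positive charge drawn on N6 and a negative charge drawn on N7. The benzene ring has a methyl ester at the position para to C5, and that ester is nowhere near the atoms being rewired.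

One molecule goes in and one comes out, with the same atoms, so this is an isomerisation and there is no second partner to bring in. The product is `COC(=O)c1ccc(-c2nnnn2C)cc1`, labelled `COC(=O)c1ccc(-[c:5]2[n:8](C)[n:7][n:6][n:3]2)cc1`. It is a tetrazole, a five-membered ring of four nitrogens and one carbon, drawn with no formal charges. Walking round the ring gives C5, N8, N7, N6, N3 and back to C5.

Every group stays on the atom that carried it. The methyl group is still on N8, which is now a ring nitrogen between C5 and N7. The benzene ring is still on C5, now as a substituent on the ring carbon, and the methyl ester still stands para to it, unchanged.

This reaction's class has a card, which rests on 34 reactions of our own computing; each is, as drawn, an azide-tetrazole ring closure, and has a path that joins its two ends; all of them start from an N-methylimidoyl azide. Energies are electronic energies at ωB97M-V/def2-TZVP//B3LYP-D3(BJ)/def2-SVP in the gas phase; a barrier counts from the minimum at the reactant end of the path. On the card the middle eight tenths of the barriers run from 13.6 kcal/mol to 14.0 kcal/mol, around a median of 13.8 kcal/mol. With each member left out in turn, the median of the others misses its barrier by 0.2 kcal/mol on the mean and comes within two kcal/mol for 100% of them. This reaction's own estimate, made without it, is 13.8 kcal/mol. Computed for this reaction itself, the barrier is 13.9 kcal/mol. Against the card's middle eight tenths this barrier lies at the span's upper edge. The estimate is 0.1 kcal/mol too low; this miss is about as large as the card's mean error, 0.2 kcal/mol. At the saddle point, for N8-N7 eight of ten of the card's reactions have 2.18 Å to 2.20 Å, the card estimates 2.19 Å, and the calculation gives 2.19 Å. By how far its bonds have changed, this is an early transition state.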